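Start with what the drawing of `CO[c:4]1o[cH:7][cH:2][cH:8]1.C[N:3]=[O:5]>>CO[C@:4]12O[C@H:7]([CH:2]=[CH:8]1)[O:5][N:3]2C` shows. In `CO[c:4]1o[cH:7][cH:2][cH:8]1`, a five-membered ring holds one oxygen and four carbons. C4 carries a methoxy group and is bonded to the ring oxygen. C7, on the other side of that oxygen, carries a hydrogen, as do C2 and C8. In `C[N:3]=[O:5]`, N3 bears a methyl group and is doubly bonded to O5.

What has to change to reach `CO[C@:4]12O[C@H:7]([CH:2]=[CH:8]1)[O:5][N:3]2C`? C4-N3 forms and C7-O5 forms, so two new bonds join the partners. C8-C2 rises to a double bond. C4-C8 drops to a single bond, C2-C7 drops to a single bond, and N3-O5 drops to a single bond. At the saddle point the reacting atoms form a ring of six atoms, and its shape is exo. The saddle point and the minima on both sides were optimised at B3LYP-D3(BJ)/def2-SVP; each of the other levels is a single point on those geometries.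

How high is the barrier, and how does its value differ once another level is applied to these geometries? Before any energy the convention has to be fixed: unless something else is named, an energy here is an electronic energy at B3LYP-D3(BJ)/def2-SVP in the gas phase, and a barrier is counted from the separated molecules.

The shifts come before the barriers, starting with the levels that share the name of the geometry's own. In electronic energy in the gas phase, the change from B3LYP-D3(BJ)/def2-SVP to B3LYP/6-31G(d)//B3LYP-D3(BJ)/def2-SVP raises the barrier, counted from the separated molecules, by 5.8 kcal/mol. With the geometry's own basis set kept, in electronic energy in the gas phase, the change from B3LYP-D3(BJ)/def2-SVP to B3LYP/def2-SVP//B3LYP-D3(BJ)/def2-SVP raises the barrier, counted from the separated molecules, by 6.5 kcal/mol. What does the next family of names do? In electronic energy in the gas phase, the change from B3LYP-D3(BJ)/def2-SVP to M06-2X/def2-TZVP//B3LYP-D3(BJ)/def2-SVP raises the barrier, counted from the separated molecules, by 6.8 kcal/mol. Two levels remain, of one further name and two basis sets. In electronic energy in the gas phase, the change from B3LYP-D3(BJ)/def2-SVP to ωB97X-D/6-311+G(d,p)//B3LYP-D3(BJ)/def2-SVP raises the barrier, counted from the separated molecules, by 6.0 kcal/mol. In electronic energy in the gas phase, the change from B3LYP-D3(BJ)/def2-SVP to ωB97X-D/def2-SVP//B3LYP-D3(BJ)/def2-SVP raises the barrier, counted from the separated molecules, by 3.7 kcal/mol.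

What, then, are the barriers themselves for this one saddle point? According to the calculation, on the geometries optimised at B3LYP-D3(BJ)/def2-SVP, the saddle point's and those of the minima on both sides, the barrier in electronic energy above the separated molecules in the gas phase comes to 14.4 kcal/mol at B3LYP-D3(BJ)/def2-SVP, 20.1 kcal/mol at B3LYP/6-31G(d), 20.8 kcal/mol at B3LYP/def2-SVP, 21.2 kcal/mol at M06-2X/def2-TZVP, 20.4 kcal/mol at ωB97X-D/6-311+G(d,p) and 18.0 kcal/mol at ωB97X-D/def2-SVP.

Does the product lie below the separated partners? At the geometry's own level the computed answer is a reaction energy in electronic energy between the separate, relaxed molecules of the two sides at B3LYP-D3(BJ)/def2-SVP in the gas phase that comes to -6.6 kcal/mol. The single points then bring a reaction energy in electronic energy between the separate, relaxed molecules of the two sides at B3LYP/6-31G(d)//B3LYP-D3(BJ)/def2-SVP in the gas phase that comes to -2.4 kcal/mol. Beside it stands a reaction energy in electronic energy between the separate, relaxed molecules of the two sides at B3LYP/def2-SVP//B3LYP-D3(BJ)/def2-SVP in the gas phase that comes to -0.7 kcal/mol. Next comes a reaction energy in electronic energy between the separate, relaxed molecules of the two sides at M06-2X/def2-TZVP//B3LYP-D3(BJ)/def2-SVP in the gas phase that comes to -9.0 kcal/mol. The last pair opens with a reaction energy in electronic energy between the separate, relaxed molecules of the two sides at ωB97X-D/6-311+G(d,p)//B3LYP-D3(BJ)/def2-SVP in the gas phase that comes to -6.7 kcal/mol. It closes with a reaction energy in electronic energy between the separate, relaxed molecules of the two sides at ωB97X-D/def2-SVP//B3LYP-D3(BJ)/def2-SVP in the gas phase that comes to -9.7 kcal/mol.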